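We put the step on the board: `Fc1c(c(c2n(cc(C(=O)O)c(c2c1)=O)C1CC1)OC)N1CC[C@](C[N:3](C)C)(C1)CF.C[CH2:4][Br:2]>>C1CN(C[C@]1(C[N+:3](C)([CH2:4]C)C)CF)c1c(cc2c(c(cn(c2c1OC)C1CC1)C(O)=O)=O)F.[Br-:2]`. N3 carries two methyl groups and a methylene group, and that methylene is joined to a ring carbon that also bears the fluoromethyl group. C4 carries a methyl group and Br2. Both partners are neutral as drawn; on the right we have a positive charge on N3 and a bromide anion. One bond forms, N3-C4, and one bond breaks, C4-Br2.

In kind, the step is a displacement of halide from an alkyl halide by a tertiary amine.

What should such a step cost? The forecaster reasoned that two neutral partners giving an ion pair would be poorly rewarded here. It thought the tertiary amine would be a good nucleophile and that bromide would be a good leaving group. It expected the methylene next to a quaternary ring carbon to make the approach harder. The methyl group on C4 was thought to add further cost, and the forecaster argued that the nearby fluoromethyl group would slightly weaken the amine. It also assumed that the large polarizable substrate could stabilise the developing charges. The forecaster judged these effects together and guessed a barrier from them.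

For the transition state, it expected C4-Br2 to be stretched well beyond its normal length. It expected N3-C4 to stay well beyond its final length. The forecaster reasoned that the surroundings of N3 would keep that bond from being much shorter, and it argued that the need to separate charge would keep bromide from leaving early.

Now we draw the saddle point. Its geometry has lengths of 2.01 Å for N3-C4 and 2.53 Å for C4-Br2 at the transition state. The forecast of 2.10 Å for N3-C4 was 0.09 Å too long. As for the bond to bromine, the forecast of 2.50 Å for C4-Br2 lay 0.03 Å too short. On either side of that picture we have C4-Br2 measuring 1.96 Å in the path's first minimum and N3-C4 at 1.52 Å in the path's last minimum.

What about the bonding itself? GFN2-xTB yielded charges and Wiberg bond orders. We read N3-C4 with a bond order of 0.34 at the transition state and C4-Br2 with a bond order of 0.53.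

Which partner gives electrons? The substrate has given up charge at the transition state, and the bromoethane has taken up charge at the saddle point.

That leaves the height of the step. The origin of both energies and geometries is the neural network potential OrbMol v2. Gas-phase electronic energy is meant, counted from the complex of the two partners, unless said otherwise. The climb comes out as a barrier of 34.2 kcal/mol. The blind guess of 23.0 kcal/mol for the barrier lay 11.2 kcal/mol too low. The barrier rests on one initial conformer. The potential imitates ωB97M-V/def2-TZVPD.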